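I start with the bonds, and I write the step down so that I can read them off: `C[S@@:7](=[O:1])[C@:3](C)(CCCC#N)[CH3:4]>>C[S:7][OH:1].C[C:3](CCCC#N)=[CH2:4]`. H4-O1 forms. H4-C4 breaks. C3-S7 breaks. That makes one bond to form and two to break. As drawn, from left to right, this step is a sulfoxide syn elimination.

Now I read the atoms one at a time. S7 carries a methyl group and O1, and it is also joined to C3. C3 carries a methyl group, C4 and a chain that ends in the cyano group. C4 carries H4. On the right, the former H4 sits on O1, and O1 stays on S7. C4-C3 rises to a double bond, and S7-O1 drops to a single bond. That leaves two molecules. The cyano group and its chain stay as drawn, so I set them aside.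

The saddle point and the minima on both sides were optimised at B3LYP-D3(BJ)/def2-SVP. I keep those structures and take single points on them at M06-2X/def2-TZVP and at ωB97X-D/6-311+G(d,p). That leaves me with three questions. How high is the barrier at the geometry's own level? What does each of the other two levels give for this saddle point? And how far apart do the two sides of the reaction lie at each level?

The level is B3LYP-D3(BJ)/def2-SVP in the gas phase, the energies are given in electronic energy and a barrier is counted from the reactant at its lowest located minimum, unless something else is named. I begin at the geometry's own level, where this saddle point stands at a 23.3 kcal/mol barrier at B3LYP-D3(BJ)/def2-SVP in the gas phase, in electronic energy, above the reactant at its lowest located minimum. The single point at the next level gives a 33.6 kcal/mol barrier at M06-2X/def2-TZVP//B3LYP-D3(BJ)/def2-SVP in the gas phase, in electronic energy, above the reactant at its lowest located minimum. The remaining level brings a 29.9 kcal/mol barrier at ωB97X-D/6-311+G(d,p)//B3LYP-D3(BJ)/def2-SVP in the gas phase, in electronic energy, above the reactant at its lowest located minimum.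

Now I turn to the two sides of the reaction. The geometry's own level gives a reaction energy of 12.4 kcal/mol at B3LYP-D3(BJ)/def2-SVP in the gas phase, in electronic energy, between the separate, relaxed molecules of the two sides. Taking the levels in the same order, I next have a reaction energy of 15.7 kcal/mol at M06-2X/def2-TZVP//B3LYP-D3(BJ)/def2-SVP in the gas phase, in electronic energy, between the separate, relaxed molecules of the two sides. The last one is a reaction energy of 10.6 kcal/mol at ωB97X-D/6-311+G(d,p)//B3LYP-D3(BJ)/def2-SVP in the gas phase, in electronic energy, between the separate, relaxed molecules of the two sides.

That leaves the barrier once more, this time as a difference from the geometry's own level. I take the same order again. Set against B3LYP-D3(BJ)/def2-SVP, M06-2X/def2-TZVP//B3LYP-D3(BJ)/def2-SVP raises the barrier, counted from the reactant at its lowest located minimum, by 10.3 kcal/mol; both barriers are in electronic energy in the gas phase. I do the same for the remaining level: set against B3LYP-D3(BJ)/def2-SVP, ωB97X-D/6-311+G(d,p)//B3LYP-D3(BJ)/def2-SVP raises the barrier, counted from the reactant at its lowest located minimum, by 6.6 kcal/mol; both barriers are in electronic energy in the gas phase.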